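In the step `c1coc([B:5](c2ccco2)[CH:7]2[CH:3]=[CH:6][CH:8]=[CH:9]2)c1>>c1coc([B:5](c2ccco2)[CH:3]2[CH:6]=[CH:8][CH:9]=[CH:7]2)c1`, which bonds change between which atoms, and what barrier does the calculation give at each of two levels of theory on one set of geometries?

The reacting atoms are B5, C7 and C3. B5 is a three-coordinate boron atom: it carries two furan rings, each joined to it through the ring carbon next to oxygen, and its third neighbour is C7. C7 is the one saturated atom of a five-membered carbon ring, and it bears B5, one hydrogen and the ring neighbours C3 and C9. C3 stands directly beside C7 and bears one hydrogen; it is one end of the double bond C3-C6. The other double bond of the ring, C8-C9, ends at C9, the second ring neighbour of C7, and the single bond C6-C8 links the two double bonds.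

The step drawn here, read from left to right, is a [1,5]-sigmatropic shift of a boryl group around a cyclopentadiene ring. The molecules on the two sides of this step are the same, though atoms have changed places: the step is degenerate.

B5-C7 breaks and B5-C3 forms, and these two bonds join boron to ring carbons that are bonded to each other. C3-C6 drops to a single bond. C8-C9 drops to a single bond. C6-C8 rises to a double bond. C7-C9 rises to a double bond. The product has C3 as its saturated ring atom, bearing B5 and one hydrogen, and C7 as a doubly bonded ring carbon bearing one hydrogen.

Barriers from the reactant at its lowest located minimum, in electronic energy, in the gas phase, on geometries optimised at B3LYP-D3(BJ)/def2-SVP. Between B3LYP/def2-SVP and B3LYP-D3(BJ)/def2-SVP this step's barrier moves by -0.6 kcal/mol: from 11.2 kcal/mol to 10.6 kcal/mol. In its class 92 steps are computed alike, median move +0.1 kcal/mol; eight of ten are found in the span from -0.9 kcal/mol to +0.8 kcal/mol: this step lies inside that span. In the median the class hardly moves, by +0.1 kcal/mol: what matters is the allowance; for a next step computed alike, put the B3LYP-D3(BJ)/def2-SVP barrier at the B3LYP/def2-SVP barrier plus the class's median, allowance 1.0 kcal/mol: among the steps counted the allowance covered eight of ten or more. With nothing added this step's barrier at B3LYP/def2-SVP lies 0.6 kcal/mol from the one at B3LYP-D3(BJ)/def2-SVP; the class's median brings it to 11.3 kcal/mol, which is 0.7 kcal/mol off: within the allowance; on this step the median added makes the miss larger, not smaller. The 92 steps counted do not include this step.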